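Start with the bonds, by the atom labels in this drawing: `CC(=O)[N-:2]/[N+:4](C)=[N:7]/C.CO/[CH:6]=[CH:9]/C>>CO[C@H:6]1[N:7](C)[N:4](C)[N:2](C(C)=O)[C@@H:9]1C`. The step drawn here, read from left to right, is a 1,3-dipolar cycloaddition of an azimine to an alkene. N7-C6 is a new bond, linking the nitrogen at one end of the chain to the alkene carbon with the methoxy group. N2-C9 is the other new bond, linking the nitrogen at the opposite end, the one with the acetyl group, to the alkene carbon with the methyl group. The drawing shows no bond that breaks outright. N7-N4 drops to a single bond, and C6-C9 drops to a single bond. On the left stands `C/[N:7]=[N+:4](\C)[N-:2]C(C)=O`, an open chain of three nitrogens in the order N2, N4, N7. N2 has a formal negative charge, N4 has a formal positive charge and a methyl group, and N7 has a methyl group of its own. Its partner is the enol ether `C/C=C/OC`, drawn with the methoxy and methyl groups trans across the double bond. On the right stands one molecule, `CO[C@@H]1[C@@H](C)N(C(C)=O)N(C)N1C`, with a five-membered ring of three nitrogens and two carbons. It has no formal charges. The two ring carbons are stereocentres, each drawn with a defined configuration. The geometries, the harmonic frequencies and the energies all come from one level, B3LYP-D3(BJ)/def2-SVP in the gas phase; a reaction energy here is the product side's energy less the reactant side's, taken between the separate, relaxed molecules of the two sides; the class is one in which two molecules become one; each species counts as an ideal gas at 1 atm, 298.15 K. This step has an electronic reaction energy of -44.8 kcal/mol; in free energy it stands at -25.9 kcal/mol: a correction of +18.9 kcal/mol. The entropy term alone comes to +15.7 kcal/mol: the product is one molecule where two moved and turned freely, and that motion is now vibration; the remaining +3.2 kcal/mol of the correction comes from zero-point energy and thermal enthalpy. Over 22,021 computed steps of every class in which two molecules become one (up to 28 non-hydrogen atoms), the middle one of the corrections is +18.1 kcal/mol; four in five stay between +16.1 kcal/mol and +19.7 kcal/mol; a step of an unknown class can go by this: add 18.1 kcal/mol to its electronic reaction energy, give or take 2.0 kcal/mol. That count is mostly of cycloadditions, though, and a whole class of any kind can lie outside its margin, often at about 15 kcal/mol. Among 232 counted steps of this class the median correction is +19.0 kcal/mol; +17.4 kcal/mol to +19.8 kcal/mol holds four in five; this step's own correction lies inside that range. With the class known, add 19.0 kcal/mol to a further step's electronic reaction energy to get the one in free energy, with a margin of 1.6 kcal/mol, as far as that range reaches from the median; the margins told here describe the correction's spread, not the reaction energy's accuracy. For this step the coarser estimate is -26.7 kcal/mol, the computed value -25.9 kcal/mol: 0.8 kcal/mol away, inside the coarser rule's margin of 2.0 kcal/mol. Worked with the class's median, -44.8 kcal/mol plus 19.0 kcal/mol comes to -25.8 kcal/mol, 0.1 kcal/mol from the computed -25.9 kcal/mol, inside the class's margin of 1.6 kcal/mol; here the class's rule comes nearer.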